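`C[C:9]#[CH:4].C1CCC([S:6][OH:3])C1>>C/[CH:9]=[CH:4]/[S@:6](C1CCCC1)=[O:3]`

`C[C:9]#[CH:4].CCC[S:6][OH:3]>>CCC[S@@:6](/[CH:4]=[CH:9]/C)=[O:3]`

Taken from left to right as drawn, the one reaction is a syn addition of a sulfenic acid to an alkyne over five centres, giving the vinyl sulfoxide and so is the other.

The cyclopentyl member and the propyl member differ in one group: the substituent on S6 is a five-membered carbon ring in the cyclopentyl member, joined through one ring carbon, and an open chain of three carbons in the propyl member, joined through its methylene end. On the left-hand side of each reaction stand two molecules: the alkyne, whose terminal carbon C4 bears a hydrogen and whose inner carbon C9 bears a methyl group, and the sulfenic acid, in which S6 carries that substituent and the oxygen O3, with H3 on O3. On the right-hand side stands one molecule, the vinyl sulfoxide. In both members it has two bonds that the left-hand side lacks: C9-H3 and C4-S6. O3-H3 is gone. C9-C4, drawn triple in the alkyne, is drawn double in the sulfoxide, and the sulfur-oxygen bond, drawn single in the acid, is drawn double there. The varied group stands directly on S6, an atom whose bonds change, on the left-hand side and on the right-hand side alike.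

Either member's reaction energy is a difference between the separate, relaxed molecules of the two sides: right-hand side less left-hand side; two reaction energies within 1.0 kcal/mol of each other are too close to call; otherwise the more negative one is named as the lower; the structures of reactants and products were optimised once, in the gas phase, and both media use them; neither the kind of energy nor the level changes: each number is an electronic reaction energy at B3LYP-D3(BJ)/def2-SVP.

For the reaction energy in the gas phase the calculation returns -27.7 kcal/mol for the cyclopentyl member and -25.3 kcal/mol for the propyl member; the difference comes to 2.4 kcal/mol, and the lower value belongs to the cyclopentyl member.

The reaction energies in a conductor-like polarizable continuum model of toluene are -26.9 kcal/mol (the cyclopentyl member) and -24.7 kcal/mol (the propyl member), so that the cyclopentyl member lies 2.2 kcal/mol lower.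

The difference, the propyl member's reaction energy less the cyclopentyl member's, is what a formal exchange would cost or give: the propyl member's reaction forwards together with the cyclopentyl member's backwards.

On going from the gas phase to the conductor-like model of toluene the reaction energy of the cyclopentyl member shifts by +0.8 kcal/mol, the one of the propyl member by +0.6 kcal/mol; the difference was +2.4 kcal/mol and becomes +2.2 kcal/mol: a change of 0.2 kcal/mol.

For 217 pairs from 172 reactions of the class, this change of medium shifts a reaction energy by 0.5 kcal/mol and the difference within a pair by 0.3 kcal/mol, median sizes; in eight pairs out of ten the difference changes by at most 0.5 kcal/mol; a lower member can be named in the gas phase in 144 pairs: in the conductor-like model of toluene the same member is lower in 137, the other in none, and the call is too close in 7; this pair was itself counted.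

Looking ahead to the next pair of this class, the difference in the gas phase serves as the estimate in the conductor-like model of toluene, to within 0.5 kcal/mol eight times out of ten; of the 144 ranked pairs the ranking survives in 137; the 0.3 kcal/mol of a difference compares with 0.5 kcal/mol for a reaction energy on its own: larger, though not double; the accuracy of the continuum model is not what these counts test.

Carried over unchanged, this pair's difference would be off by 0.2 kcal/mol, within the 0.5 kcal/mol allowed; the cyclopentyl member stays the lower member, in the gas phase and in the conductor-like model of toluene.

How often such an estimate holds was counted on some computed cases of the class; for further cases it may hold less often.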